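Which orientation of the addition of the sulfine `CC(C)/C=[S+]/[O-]` to the alkyne `CC#Cc1ccccn1` has the lower barrier?

The answer starts from the groups on the reacting atoms. In `CC(C)/[CH:1]=[S+:4]/[O-:7]`, C1 carries the isopropyl group and one hydrogen and is double-bonded to S4, and S4 carries O7. In `C[C:9]#[C:6]c1ccccn1`, the triple bond joins C9, which carries the methyl group, to C6, which carries the pyridyl ring. C1 and O7 are the two ends that must bond to the alkyne, and there are two ways to pair them. Path 1 forms C1-C9 and O7-C6, as in `CC(C)/[CH:1]=[S+:4]/[O-:7].C[C:9]#[C:6]c1ccccn1>>CC(C)[C@@H:1]1[S:4][O:7][C:6](c2ccccn2)=[C:9]1C`. Path 2 forms C1-C6 and O7-C9, as in `CC(C)/[CH:1]=[S+:4]/[O-:7].C[C:9]#[C:6]c1ccccn1>>CC(C)[C@H:1]1[S:4][O:7][C:9](C)=[C:6]1c1ccccn1`. On either path C1-S4 drops to a single bond, and the triple bond between C6 and C9 becomes the ring double bond. Each product is a five-membered ring of C1, S4, O7 and the two alkyne carbons.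

From these structures the forecaster reasoned that the pyridyl ring would give the empty orbital of the alkyne its larger lobe on C9. It reasoned, probably wrongly, that the isopropyl group would make C1 the nucleophilic end of the dipole; in a sulfine that end is usually taken to be the oxygen. It also reasoned that C6 could spread a developing deficit into the ring, but this misjudges the pyridyl ring, which is electron-poor and better suited to taking up negative charge. By the forecaster's reasoning, pairing C1 with C9 should join the large lobe of the dipole to the large lobe of the alkyne and should leave that deficit on C6, though a deficit does not follow from that overlap, which by itself would add electron density to the alkyne. The forecaster also thought that the isopropyl group would meet only a methyl group on path 1, while on path 2 it would have to approach the pyridyl ring. The forecaster expected that path 1 would have the lower barrier and that a definite gap would separate the two.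

Unless something else is named, an energy here is an electronic energy at ωB97M-V/def2-TZVP on geometries from B3LYP-D3(BJ)/def2-SVP in the gas phase, and a barrier is counted from the separated molecules. The blind forecast that path 1 would have the lower barrier does not hold: the barrier in electronic energy above the separated molecules at ωB97M-V/def2-TZVP//B3LYP-D3(BJ)/def2-SVP in the gas phase on path 2, 18.4 kcal/mol, is lower than that on path 1, 22.9 kcal/mol. As for the size of the separation, the blind forecast of 3.0 kcal/mol for the gap by which path 1 would lie below the other, both barriers taken in electronic energy above the separated molecules at ωB97M-V/def2-TZVP//B3LYP-D3(BJ)/def2-SVP in the gas phase, came out 7.5 kcal/mol too large.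

In the calculation, the barrier in electronic energy above the separated molecules at ωB97M-V/def2-TZVP//B3LYP-D3(BJ)/def2-SVP in the gas phase of path 1 lies 4.5 kcal/mol above that of path 2. Path 2 is favoured over path 1, of the paths computed.

The transition states come next. By bond order is meant the Wiberg bond order in the IAO basis, by charge the IAO charge, at B3LYP-D3(BJ)/def2-SVP. The transition state is early in both paths. For the two new bonds, C1-C9 has covered 32% of the way to its product bond order at the transition state of path 1, and O7-C6 has covered 25% of the way to its product bond order. In the other orientation, C1-C6 has covered 30% of the way to its product bond order at the transition state of path 2, and O7-C9 has covered 29% of the way to its product bond order. C1-C6 and O7-C9 are about equally far along at the transition state of path 2.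

Charge on the reacting atoms is the next question. For the sulfine carbon, the charge on C1 at the transition state of path 2, -0.25 e, is more positive than that at the transition state of path 1, -0.28 e. For the oxygen, the charge on O7 at the transition state of path 2, -0.71 e, and that at the transition state of path 1, -0.73 e, are about the same. On the alkyne side stand C9 with a charge of -0.06 e at the transition state of path 1 and C6 with a charge of 0.02 e. Across the fork stand C6 with a charge of -0.12 e at the transition state of path 2 and C9 with a charge of 0.08 e.

Past the saddle points come the two products, and the reaction energy in electronic energy between the separate, relaxed molecules of the two sides at ωB97M-V/def2-TZVP//B3LYP-D3(BJ)/def2-SVP in the gas phase on path 2, -55.3 kcal/mol, is lower than that on path 1, -53.0 kcal/mol. For the level of the geometries, the barrier in electronic energy above the separated molecules at B3LYP-D3(BJ)/def2-SVP in the gas phase on path 2, 7.6 kcal/mol, is lower than that on path 1, 11.8 kcal/mol.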